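`[Pd+:2]([CH2:6][CH2:4]c1c(cc2c(cc(cc2)C)n1)[C@@H]1CC(c2cc(sc2C)C)=NN1)(<-[P:3](C)(C)C)<-[P:5](C)(C)C`

Next to Pd2 we find a chain of two carbons: C6 is a methylene bonded to the metal, and C4 carries H4 and a quinoline ring, joined at the ring carbon beside the ring nitrogen. The neighbouring ring carbon of that quinoline bears a pyrazoline ring, the pyrazoline bears a dimethylthiophene, and a methyl group sits on the benzene half of the quinoline. We put the whole step on the board: `[Pd+:2]([CH2:6][CH2:4]c1c(cc2c(cc(cc2)C)n1)[C@@H]1CC(c2cc(sc2C)C)=NN1)(<-[P:3](C)(C)C)<-[P:5](C)(C)C>>[PdH+:2]<-1(<-[CH:4](=[CH2:6]1)c1nc2c(cc1[C@@H]1CC(=NN1)c1c(C)sc(C)c1)ccc(C)c2)(<-[P:3](C)(C)C)<-[P:5](C)(C)C`. Arrows mark ligand atoms that lend electrons to the metal, and arrows from neighbouring carbons stand together for one side-on hold. The change drawn is a beta-hydride elimination at cationic palladium. At the start Pd2 carries two trimethylphosphine ligands. Energies and structures come from the neural network potential OrbMol v2. In the drawing Pd2-H4 forms while C4-H4 breaks; C4 joins Pd2 as part of the bound alkene.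

Now we ask what the drawing leaves open. Does H4 feel the metal before the step even begins? The drawing leaves it out, but at the start H4 and C4 are already held by Pd2, an agostic contact. Which groups face each other across Pd2, and do they trade places along the way? On Pd2, C6 lies opposite P3 at the start and the former H4 opposite P5 at the end; forms with the ligands rearranged were not computed. What balances the charge in our model? The whole is a cation with one charge, treated without a counterion.

Next we walk through the shape at the three points. How far has the hydrogen travelled when the complex reaches the top? In the starting form C4-H4 is 1.19 Å, at the top of the barrier 1.68 Å. Pd2-H4 goes from 1.58 Å at the top of the barrier to 1.55 Å in the final form. The angle C4-H4-Pd2 goes from 88° at the top of the barrier to 70° in the final form. What do the two carbons do meanwhile? In the starting form Pd2-C4 is 2.33 Å, at the top of the barrier 2.27 Å. Pd2-C6 goes from 2.03 Å through 2.15 Å at the top of the barrier to 2.30 Å. C6-C4 passes from 1.49 Å through 1.41 Å at the top of the barrier to 1.36 Å. Do the two phosphorus atoms feel the change? Pd2-P3 is 2.36 Å in the starting form, 2.30 Å at the top of the barrier and 2.26 Å in the final form. At the top of the barrier Pd2-P5 comes to 2.33 Å; it is 2.26 Å in the starting form and 2.39 Å in the final form.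

We turn to the energies last. OrbMol v2 aims to copy ωB97M-V/def2-TZVPD, and a small network taught at that level on similar steps corrected its electronic energies. What do these numbers leave aside? Electronic energies hold no zero-point energy, and a hydrogen moves in this step. Counting starts at the starting minimum, in gas-phase electronic energy. Going forward, the complex climbs a barrier that comes to 6.1 kcal/mol. A single starting conformer lies behind the barrier. The second minimum sits 3.2 kcal/mol above the first. One barrier of the step, forward or back, is near the error of the method.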